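Look at what sits on the reacting atoms in `C/[N:1]=[N+:2](\C)[N-:9]C(=O)C(F)(F)F.CO[C:3](C)=[CH2:7]>>CO[C@@:3]1(C)[N:9](C(=O)C(F)(F)F)[N:2](C)[N:1](C)[CH2:7]1`. N9 carries the trifluoroacetyl group, N1 and N2 each carry a methyl group, and N2 bears the formal positive charge while N9 bears the negative one. On the alkene, C3 carries a methyl and a methoxy group, and C7 is a methylene end. Which bonds must form? N1-C7 and N9-C3 form, and a ring of five atoms closes: N1, N2, N9, C3 and C7. As drawn, from left to right, this step is a 1,3-dipolar cycloaddition of an azimine to an alkene.

What barrier would you guess from the structures alone? The forecaster reasoned that the trifluoroacetyl group withdrew density from the dipole. It thought the methoxy group raised the filled orbital of the alkene. The forecaster concluded that donation from alkene to dipole should lead. It judged the azimine a reactive dipole with a weak central pi system. And the energy of the whole reaction? The forecaster reasoned that two sigma bonds replacing two pi bonds should release energy. It expected a cost from three adjacent nitrogen lone pairs in a small ring and from the lost delocalisation of the dipole. It expected help from the amide-like stabilisation at N9 and from oxygen and nitrogen sharing C3. The forecaster concluded that the reaction should be clearly exothermic.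

Now turn to the calculation. In what comes next, barriers are counted from the separated molecules; unless something else is named they are given in electronic energy, in the gas phase, at ωB97M-V/def2-TZVP//B3LYP-D3(BJ)/def2-SVP. How high is the climb, then? The step has a 13.0 kcal/mol barrier in electronic energy above the separated molecules at ωB97M-V/def2-TZVP//B3LYP-D3(BJ)/def2-SVP in the gas phase. The blind forecast of 14.0 kcal/mol for the barrier in electronic energy above the separated molecules at ωB97M-V/def2-TZVP//B3LYP-D3(BJ)/def2-SVP in the gas phase was 1.0 kcal/mol too high, which counts as a hit.

Where do you start counting? The two partners can also sit together as a complex, and that minimum is a starting point of its own. From there the calculation shows an 18.3 kcal/mol barrier in electronic energy above the complex of the two partners at ωB97M-V/def2-TZVP//B3LYP-D3(BJ)/def2-SVP in the gas phase. How far apart do the two zeros lie on the geometry's own level? Counted from the complex of the two partners the barrier in electronic energy at B3LYP-D3(BJ)/def2-SVP in the gas phase is 8.7 kcal/mol higher than counted from the separated molecules. One caution: in a basis of this size each partner borrows the other's basis functions once the two are close, which lowers the complex and the transition state by a few kcal/mol against the separated molecules (basis-set superposition).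

Now keep the geometries as they are and change the method. What do you get? With the saddle point and the minima on both sides kept as optimised at B3LYP-D3(BJ)/def2-SVP, the barrier in electronic energy above the separated molecules in the gas phase comes to 4.1 kcal/mol at B3LYP-D3(BJ)/def2-SVP, 3.6 kcal/mol at B3LYP-D3(BJ)/6-31G(d), 10.8 kcal/mol at PBE0-D3(BJ)/def2-TZVP, 14.3 kcal/mol at ωB97X-D/def2-TZVP and 13.0 kcal/mol at ωB97M-V/def2-TZVP. And what does each switch do, measured against the level that made the geometries? In electronic energy in the gas phase, the change from B3LYP-D3(BJ)/def2-SVP to B3LYP-D3(BJ)/6-31G(d)//B3LYP-D3(BJ)/def2-SVP moves the barrier, counted from the separated molecules, by 0.5 kcal/mol, which counts as about the same. In electronic energy in the gas phase, the change from B3LYP-D3(BJ)/def2-SVP to PBE0-D3(BJ)/def2-TZVP//B3LYP-D3(BJ)/def2-SVP raises the barrier, counted from the separated molecules, by 6.7 kcal/mol. In electronic energy in the gas phase, the change from B3LYP-D3(BJ)/def2-SVP to ωB97X-D/def2-TZVP//B3LYP-D3(BJ)/def2-SVP raises the barrier, counted from the separated molecules, by 10.2 kcal/mol.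

Where does the step lead? The path ends with a -35.1 kcal/mol reaction energy in electronic energy between the minima at the two ends of the path at ωB97M-V/def2-TZVP//B3LYP-D3(BJ)/def2-SVP in the gas phase. The geometry's own level gives a -30.3 kcal/mol reaction energy in electronic energy between the minima at the two ends of the path at B3LYP-D3(BJ)/def2-SVP in the gas phase. The step overall has a -43.2 kcal/mol reaction energy in electronic energy between the separate, relaxed molecules of the two sides at ωB97M-V/def2-TZVP//B3LYP-D3(BJ)/def2-SVP in the gas phase. The blind forecast of -31.0 kcal/mol for the reaction energy in electronic energy between the separate, relaxed molecules of the two sides at ωB97M-V/def2-TZVP//B3LYP-D3(BJ)/def2-SVP in the gas phase was 12.2 kcal/mol too high.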